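`CCOC(=O)[C:7]1=[CH:6][C@@H:3](C)[O:1]1>>CCOC(=O)[C:7](/[CH:6]=[CH:3]/C)=[O:1]`

`CN(C)C(=O)[C:7]1=[CH:6][C@@H:3](C)[O:1]1>>CN(C)C(=O)[C:7](/[CH:6]=[CH:3]/C)=[O:1]`

As drawn, from left to right, either reaction is a four-electron ring opening of a 2H-oxete.

One swap separates the two drawings: the group on C7 is ethoxycarbonyl in the ethoxycarbonyl member and dimethylcarbamoyl in the dimethylcarbamoyl member. Both groups attach through a carbonyl carbon; what hangs on that carbon is an ethoxy oxygen in one and a dimethylamino nitrogen in the other. Everything else is shared. Each reactant is a four-membered ring of O1, C3, C6 and C7, with a double bond between C7 and C6. C3 is a stereocentre carrying a methyl group and a hydrogen, and C6 carries one hydrogen. In both members O1-C3 breaks and the ring opens. Then the drawing gets rewritten along the chain: O1-C7 rises to a double bond, C7-C6 drops to a single bond, C6-C3 rises to a double bond. Position of the swap, for later: the group sits directly on C7, which keeps its three neighbours and is bonded to O1, one end of the breaking bond. The products are open chains, with a ketone at C7 and the methyl group and C7 trans across the new alkene. The ethoxycarbonyl member gives an alpha-keto ester, the dimethylcarbamoyl member an alpha-keto amide.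

The numbers compared are electronic energies in the gas phase; the energies at both levels rest on the geometries optimised at B3LYP-D3(BJ)/def2-SVP; at 1.0 kcal/mol or less a gap counts as too close to call; either member's barrier starts from the reactant at its lowest located minimum.

The ethoxycarbonyl member's barrier stands at 23.7 kcal/mol and the dimethylcarbamoyl member's at 22.4 kcal/mol at B3LYP-D3(BJ)/def2-SVP; between the two lies a gap of 1.3 kcal/mol, the dimethylcarbamoyl member being the lower.

The barriers at B3LYP-D3(BJ)/def2-TZVP are 22.0 kcal/mol for the ethoxycarbonyl member and 20.8 kcal/mol for the dimethylcarbamoyl member, a gap of 1.2 kcal/mol with the dimethylcarbamoyl member as the lower.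

Going from B3LYP-D3(BJ)/def2-SVP to B3LYP-D3(BJ)/def2-TZVP, the barrier of the ethoxycarbonyl member moves by -1.7 kcal/mol, that of the dimethylcarbamoyl member by -1.6 kcal/mol; the dimethylcarbamoyl member's barrier less the ethoxycarbonyl member's makes a gap of -1.3 kcal/mol before the change and of -1.2 kcal/mol after, a move of 0.1 kcal/mol.

Taking the counted pairs of the class together, 368 pairs of 264 reactions, barriers move by 1.8 kcal/mol in the median, gaps by 0.3 kcal/mol, each taken without its sign; in eight of ten pairs the gap moves by 0.6 kcal/mol at most; 296 of the pairs have a gap that is called at B3LYP-D3(BJ)/def2-SVP: at B3LYP-D3(BJ)/def2-TZVP the order is kept in 291 of these, turned round in none and too close to call in 5; this pair is one of those counted.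

If a further pair of this class is in question, what the gap is at B3LYP-D3(BJ)/def2-SVP serves as the estimate at B3LYP-D3(BJ)/def2-TZVP, and eight of ten stay within 0.6 kcal/mol of that; the barriers themselves move at least twice as far: 1.8 kcal/mol in the median against 0.3 kcal/mol; how true either level is lies outside these numbers.

For this pair the gap's move is 0.1 kcal/mol: within the 0.6 kcal/mol that covers eight cases of ten; and the order stands: the lower barrier is the dimethylcarbamoyl member's at B3LYP-D3(BJ)/def2-SVP and at B3LYP-D3(BJ)/def2-TZVP.

How often such an estimate holds was counted on some computed cases of the class; for further cases it may hold less often.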